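The bonds at stake can be read from the labels of `C[N@+:9](c1ccc(F)cc1)([CH2:8][C:1]#[CH:5])[O-:3]>>C[N:9](c1ccc(F)cc1)[O:3][CH:5]=[C:1]=[CH2:8]`: C5-O3 has to form and C8-N9 has to break. As drawn, from left to right, this step is a [2,3] shift of propargylamine N-oxides to O-allenyl hydroxylamines.

What else does the drawing demand? On the left, N9 carries a formal positive charge and O3 a formal negative one. N9 also holds a methyl group, a fluorinated benzene ring and the methylene carbon C8. C8 is joined to C1, and C1 is triple-bonded to the terminal carbon C5. On the right, O3 is bound to both N9 and C5, and C5, C1 and C8 make up the allenyl chain. So C1-C8 rises to a double bond and C5-C1 drops to a double bond, in the same step.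

The drawing says nothing on how these changes are spaced along the path. Is C8-N9 already stretched when O3 comes near C5? Which bond has moved further at the saddle point, what happens to the charge on O3, and how high is the crossing?

The calculation locates a saddle point with a single imaginary frequency of 109i cm-1, and its geometry has 2.56 Å for C5-O3 and 2.07 Å for C8-N9 at the transition state. Compared with what? The yardsticks are C8-N9 at 1.53 Å at the reactant end of the path and C5-O3 at 1.39 Å at the product end of the path.

Distances of two different bonds still leave open how far each has travelled. To count that, the charges are IAO charges and the bond orders are of Wiberg's kind, in the IAO basis, at B3LYP-D3(BJ)/def2-SVP. The saddle point has a C5-O3 bond order of 0.14 at the transition state and a C8-N9 bond order of 0.42. C5-O3 stands at 13% of its change in bond order, while C8-N9 stands at 53% of its change in bond order. At the transition state, C8-N9 is further along than C5-O3. On average the two forming and breaking bonds stand at 33% of their change in bond order at the transition state, and this is an early transition state.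

What of the three-carbon chain between the reacting ends? Its bonds show a C1-C8 bond order of 1.31 at the transition state and a C5-C1 bond order of 2.63.

Which bond carries the motion across the saddle? C5-O3 makes up 79% of the stretching of the two forming and breaking bonds in the imaginary mode.

The formal negative charge on O3 deserves a check, and so does the carbon parting from N9. The calculation places -0.69 e on O3 at the reactant end of the path and -0.49 e on O3 at the transition state. For the methylene carbon, the charges are -0.16 e on C8 at the reactant end of the path and -0.28 e on C8 at the transition state.

Now the height, and a sceptic wants the conventions stated. Here, unless the sentence names something else, read every energy as electronic energy with zero-point energy at ωB97M-V/def2-TZVP on geometries from B3LYP-D3(BJ)/def2-SVP in the gas phase and every barrier as measured from the reactant at its lowest located minimum. How much does the answer depend on the method chosen? On the geometries optimised at B3LYP-D3(BJ)/def2-SVP, the saddle point's and those of the minima on both sides, the barrier in electronic energy with zero-point energy above the reactant at its lowest located minimum in the gas phase comes to 11.1 kcal/mol at B3LYP-D3(BJ)/def2-SVP, 12.7 kcal/mol at B3LYP-D3(BJ)/def2-TZVP, 15.9 kcal/mol at PBE0-D3(BJ)/def2-TZVP, 19.9 kcal/mol at ωB97X-D/6-311+G(d,p) and 21.3 kcal/mol at ωB97M-V/def2-TZVP.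

And where does the step end? The path closes with a -18.2 kcal/mol reaction energy between the reactant and the product, each at its lowest located minimum, in electronic energy with zero-point energy at ωB97M-V/def2-TZVP//B3LYP-D3(BJ)/def2-SVP in the gas phase.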